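In `CC(C)[C:1](=[O:4])/[CH:2]=[CH:8]\[O:3][SiH:6](C)C>>CC(C)/[C:1]([O:4][SiH:6](C)C)=[CH:2]/[CH:8]=[O:3]`, O4-Si6 forms. O3-Si6 breaks. As drawn, from left to right, this step is a 1,5-shift of a silyl group between the two oxygens of a silyl enol ether of a 1,3-dicarbonyl compound. The reactant holds a ketone and a silyl enol ether in one chain: C1 is the carbonyl carbon, doubly bonded to O4 and carrying an isopropyl group, and C2 links it to C8 through the double bond C2-C8. C8 bears O3, and O3 bears the silyl group. Si6 carries one hydrogen and two methyl groups, and C2 and C8 each carry one hydrogen. As drawn, C1 and O3 stand cis on the double bond between C2 and C8. Si6 passes from O3 to O4. O4-C1 drops to a single bond, C1-C2 rises to a double bond, C2-C8 drops to a single bond, and C8-O3 rises to a double bond. The product is a silyl enol ether at O4 and an aldehyde at C8, with O3 as its carbonyl oxygen. As drawn, O4 and C8 stand cis on the double bond between C1 and C2. The geometries are those optimised in the gas phase, and a solvent model enters by single-point energies on them; barriers are told in electronic energy, at B3LYP-D3(BJ)/def2-SVP; each barrier stands above the reactant at its lowest located minimum. For this step a barrier of 7.0 kcal/mol in a conductor-like polarizable continuum model of acetonitrile stands beside one of 6.7 kcal/mol in the SMD (solvation model based on density) continuum model of acetonitrile; the shift with the change of model is -0.3 kcal/mol. Looking at all 171 counted steps of this class, the barrier shifts by a median of -0.2 kcal/mol, in eight of ten steps by -0.3 kcal/mol to -0.2 kcal/mol; this step belongs to those counted and lies at the lower edge of that span. With a further step of the class in view, to get the barrier in the SMD model of acetonitrile, take 0.2 kcal/mol off the one in the conductor-like model of acetonitrile; the margin on that is 0.1 kcal/mol, the span's greatest distance from the median; the margin is on the shift alone, not on how true either model is. With this step's own numbers the rule reads 7.0 kcal/mol less 0.2 kcal/mol, or 6.8 kcal/mol, and the calculation in the SMD model of acetonitrile has 6.7 kcal/mol, so that 0.1 kcal/mol lies between the two, inside the margin; without the 0.2 kcal/mol of the rule the gap is 0.3 kcal/mol.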